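`[C-:2]#[O+:5].C[N:9](C)[C:4]#N`

The bonds that have to be made and broken, C2-C4, N9-C2, N9-C4 and C2-O5, join the labelled atoms of `[C-:2]#[O+:5].C[N:9](C)[C:4]#N>>C[N:9](C)[C:2](=[O:5])[C:4]#N`. The steps of one class all share one pattern of changing bonds between the same elements; in this step a carbon-carbon bond forms, a carbon-nitrogen bond forms, a carbon-nitrogen bond breaks and a carbon-oxygen triple bond becomes a double bond; the members are steps that start from two molecules, taken from a public data set and computed anew. Membership goes by the changing bonds and by which of them share an atom, not by what else the molecules bear; the largest member has 10 non-hydrogen atoms.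

What are the two molecules? One is carbon monoxide. Its C2 carries the formal negative charge, its O5 the formal positive charge, and a triple bond joins them, so C2 has one neighbour. The other is dimethylcyanamide. Its N9 bears two methyl groups and is bonded to C4, and C4 carries a triple bond to a nitrogen that has no label.

Which bonds change, and between which atoms? C2-C4 forms, N9-C2 forms, and N9-C4 breaks. Both new bonds meet at C2, the carbon of carbon monoxide, and C2 comes to stand between N9 and C4, the two atoms whose bond is lost. C2-O5, drawn as a triple bond in the reactant, is drawn as a double bond in the product.

What shape do the reacting atoms take at the saddle point? Three of the four labelled atoms form a ring, and the other labelled atom lies outside it.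

What is new in the product, `C[N:9](C)[C:2](=[O:5])[C:4]#N`? C2 now has three neighbours: N9, C4 and, by a double bond, O5. N9 bears C2 in place of C4, C4 bears C2 in place of N9, and the formal charges are gone.

The geometries come from B3LYP-D3(BJ)/def2-SVP; the barriers, electronic energies in the gas phase, count from the separated molecules.

The barrier of this step: 56.2 kcal/mol at B3LYP-D3(BJ)/def2-SVP; 65.3 kcal/mol at ωB97M-V/def2-TZVP; the move, +9.1 kcal/mol. Over 68 steps of the class, computed alike, that change has a median of +8.7 kcal/mol; its middle eight tenths run from +6.4 kcal/mol to +11.5 kcal/mol: this step lies inside that span. For a next step of this class computed alike, add the class's median to its barrier at B3LYP-D3(BJ)/def2-SVP and allow 2.8 kcal/mol either way for the barrier at ωB97M-V/def2-TZVP: eight of ten or more of the counted steps lay inside. This step's own barriers, 56.2 kcal/mol at B3LYP-D3(BJ)/def2-SVP and 65.3 kcal/mol at ωB97M-V/def2-TZVP, differ by 9.1 kcal/mol; the class's median added gives a sum of 64.9 kcal/mol, 0.4 kcal/mol away: within the allowance. This step is one of the 68 steps counted.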